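Look at the step as drawn: `Cl[c:2]1o[cH:4][cH:3][cH:6]1.COC(=O)C[CH:9]=[O:1]>>COC(=O)C[C@@H:9]1[C@@H:4]2O[C@@:2](Cl)([CH:6]=[CH:3]2)[O:1]1`. On C2 sits a chlorine, and the ring oxygen links C2 to C4. C9 is an aldehyde carbon, double-bonded to O1, and it carries a methylene group that leads to the ester group. What has to change? Two bonds form, C4-C9 and C2-O1. C3-C6 rises to a double bond, while C4-C3, C6-C2 and C9-O1 each drop to a single bond.

The step drawn here, read from left to right, is a hetero-Diels-Alder reaction of a diene with a heterodienophile.

What would you expect from these structures alone? The forecaster reasoned that chlorine on C2 would make the furan a somewhat weaker diene. That should raise the barrier a little. The forecaster argued that the strong carbon-oxygen pi bond of the aldehyde would leave a smaller driving force. It expected the furan to lose its aromatic character as well. The chlorine on a carbon flanked by two oxygens in the product should gain some stabilization. The forecaster concluded that the reaction would be only mildly downhill and that these costs should show in the barrier.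

So how high is the climb? For the numbers that answer this, here the level is ωB97M-V/def2-TZVP//B3LYP-D3(BJ)/def2-SVP in the gas phase, energies are told in electronic energy and a barrier is measured from the separated molecules, save where something else is named. The calculation gives a 21.6 kcal/mol barrier in electronic energy above the separated molecules at ωB97M-V/def2-TZVP//B3LYP-D3(BJ)/def2-SVP in the gas phase. The blind forecast of 26.0 kcal/mol for the barrier in electronic energy above the separated molecules at ωB97M-V/def2-TZVP//B3LYP-D3(BJ)/def2-SVP in the gas phase was 4.4 kcal/mol too high.

Now you can change the kind of energy, one term at a time. What does zero-point energy do? You get a 23.3 kcal/mol barrier in electronic energy with zero-point energy above the separated molecules at ωB97M-V/def2-TZVP//B3LYP-D3(BJ)/def2-SVP in the gas phase. The enthalpy of activation is the heat content of the saddle point minus that of the starting molecules, with zero-point and thermal energy included. For this step you read a 22.4 kcal/mol barrier in enthalpy above the separated molecules at ωB97M-V/def2-TZVP//B3LYP-D3(BJ)/def2-SVP in the gas phase. Next comes free energy, with a 36.9 kcal/mol barrier in free energy (harmonic, 1 atm) above the separated molecules at ωB97M-V/def2-TZVP//B3LYP-D3(BJ)/def2-SVP in the gas phase. Treat the low modes after Grimme and you have a 37.5 kcal/mol barrier in free energy (low modes after Grimme, 1 atm) above the separated molecules at ωB97M-V/def2-TZVP//B3LYP-D3(BJ)/def2-SVP in the gas phase. What about the standard state? The harmonic treatment gives a 35.0 kcal/mol barrier in free energy (harmonic, 1 M) above the separated molecules at ωB97M-V/def2-TZVP//B3LYP-D3(BJ)/def2-SVP in the gas phase, and the Grimme treatment gives a 35.6 kcal/mol barrier in free energy (low modes after Grimme, 1 M) above the separated molecules at ωB97M-V/def2-TZVP//B3LYP-D3(BJ)/def2-SVP in the gas phase.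

So far, every count has started from the separated molecules. Where else could you start? The two partners also form a complex at the reactant end of the path. Start from that minimum and you find a 27.8 kcal/mol barrier in electronic energy above the complex of the two partners at ωB97M-V/def2-TZVP//B3LYP-D3(BJ)/def2-SVP in the gas phase. The same saddle point then shows a 27.3 kcal/mol barrier in enthalpy above the complex of the two partners at ωB97M-V/def2-TZVP//B3LYP-D3(BJ)/def2-SVP in the gas phase. Turn to free energy and you read a 31.4 kcal/mol barrier in free energy (harmonic, 1 M) above the complex of the two partners at ωB97M-V/def2-TZVP//B3LYP-D3(BJ)/def2-SVP in the gas phase.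

Where does the step lead? The step has a reaction energy of -4.3 kcal/mol in electronic energy between the separate, relaxed molecules of the two sides at ωB97M-V/def2-TZVP//B3LYP-D3(BJ)/def2-SVP in the gas phase. The blind forecast of -6.0 kcal/mol for the reaction energy in electronic energy between the separate, relaxed molecules of the two sides at ωB97M-V/def2-TZVP//B3LYP-D3(BJ)/def2-SVP in the gas phase was 1.7 kcal/mol too low, which counts as a hit. The path has a reaction energy of 1.9 kcal/mol in electronic energy between the minima at the two ends of the path at ωB97M-V/def2-TZVP//B3LYP-D3(BJ)/def2-SVP in the gas phase. The path also has a reaction energy of 9.3 kcal/mol in electronic energy between the minima at the two ends of the path at B3LYP-D3(BJ)/def2-SVP in the gas phase.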